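Student: When somebody quotes a barrier for this rearrangement, how far does the number depend on the level that stands behind it?

Tutor: Let us begin with the molecule, `COC/[CH:7]=[CH:2]\[O:3][CH2:4][CH:9]=[CH2:5]`. O3 is an ether oxygen between two unsaturated arms. On one side it is bonded to C2, which is doubly bonded to C7, and C7 carries a methoxymethyl group. On the other side it is bonded to the methylene carbon C4, which is joined to C9, and C9 is doubly bonded to the terminal methylene carbon C5. The product is `COC[C@H:7]([CH2:5][CH:9]=[CH2:4])[CH:2]=[O:3]`. Reading one drawing against the other, C7-C5 forms and O3-C4 breaks. C2-O3 rises to a double bond, giving the aldehyde group. C4-C9 rises to a double bond too. C7-C2 drops to a single bond, and C9-C5 drops to a single bond. C7 ends as a stereocentre that bears the methoxymethyl group, the aldehyde carbon and the new allyl arm.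

At the saddle point the reacting atoms form a ring of six atoms, and its shape is a chair. The saddle point and the minima on both sides of it were optimised at B3LYP-D3(BJ)/def2-SVP; each other level is a single point on those geometries.

Now the open questions. What does a change of basis set do to the barrier of this step? What does a change to each of the two remaining levels do? How high is the barrier in each case? Before any energy, the convention: what follows is electronic energy at B3LYP-D3(BJ)/def2-SVP in the gas phase wherever nothing else is named, with each barrier counted from the reactant at its lowest located minimum.

The shifts come before the barriers themselves. Taking the basis set as the opening change, set against B3LYP-D3(BJ)/def2-SVP, B3LYP-D3(BJ)/def2-TZVP//B3LYP-D3(BJ)/def2-SVP moves the barrier, counted from the reactant at its lowest located minimum, by 0.7 kcal/mol, which counts as about the same, both in electronic energy in the gas phase. For the next level, set against B3LYP-D3(BJ)/def2-SVP, M06-2X/6-311+G(d,p)//B3LYP-D3(BJ)/def2-SVP raises the barrier, counted from the reactant at its lowest located minimum, by 4.8 kcal/mol, both in electronic energy in the gas phase. For the remaining one, set against B3LYP-D3(BJ)/def2-SVP, PBE0-D3(BJ)/def2-SVP//B3LYP-D3(BJ)/def2-SVP raises the barrier, counted from the reactant at its lowest located minimum, by 2.7 kcal/mol, both in electronic energy in the gas phase.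

With the shifts told, here are the heights in the same order of levels: the barrier in electronic energy above the reactant at its lowest located minimum in the gas phase, always with the saddle point and the minima on both sides as optimised at B3LYP-D3(BJ)/def2-SVP, comes to 25.7 kcal/mol at B3LYP-D3(BJ)/def2-SVP, 25.0 kcal/mol at B3LYP-D3(BJ)/def2-TZVP, 30.6 kcal/mol at M06-2X/6-311+G(d,p) and 28.4 kcal/mol at PBE0-D3(BJ)/def2-SVP.

The reaction energy is a separate matter, and I give it only for the geometry's own level, where the calculation yields a reaction energy in electronic energy between the separate, relaxed molecules of the two sides at B3LYP-D3(BJ)/def2-SVP in the gas phase that comes to -18.6 kcal/mol.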